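The bond that has to be made in `O=Cc1cn[c:9]([N:6]=[N+:4]=[N-:5])[n:7]c1>>O=Cc1cn[c:9]2[n:6][n:4][n:5][n:7]2c1` is N7-N5, and no bond has to be broken outright. Other bonds change in the same step: C9-N6, N6-N4 and N4-N5 become part of a new aromatic ring.

What does the starting structure hold? The reactant `[N-:5]=[N+:4]=[N:6][c:9]1ncc(C=O)c[n:7]1` is a six-membered ring of four carbons and two nitrogens. C9 stands between the two ring nitrogens, N7 and one that carries no label. C9 also carries the azide chain, which is bound through N6 and runs on to N4 and then to N5. N4 bears a formal positive charge and N5 a formal negative one. The aldehyde group stands on the ring carbon across from C9, and none of its bonds is among those that change.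

How can the end of the chain reach a ring atom? Counting along the chain settles that. From N5 the path to N7 runs through N4, N6 and C9, and C9 is already bonded to N7. The product `O=Cc1cnc2nnnn2c1` is drawn as two fused rings, one of six atoms and one of five, and the five-membered ring holds four nitrogens and one carbon.

What changes at each atom? N7 has two neighbours in the reactant and three in the product. N5 has one neighbour in the reactant and two in the product. C9, N6 and N4 keep the neighbours they have. The formal charges on N4 and N5 stand in the reactant alone, and the product is drawn with none. The six-membered ring stays in the product, with the aldehyde group still on it.

How high is the barrier to this ring closure? The path is one step, from the reactant over one saddle point to the product.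

Energies are electronic, at B3LYP-D3(BJ)/def2-SVP; the barrier is counted from the minimum at the reactant end of the path; each number in a solvent rests on single points at the gas-phase geometries and is set against the gas phase; 0.5 kcal/mol or less counts as about the same. In the calculation, this ring closure has a barrier of 25.0 kcal/mol in the gas phase. Acetonitrile lowers the barrier by 1.8 kcal/mol in the conductor-like model and lowers it by 2.8 kcal/mol in SMD. Toluene lowers the barrier by 0.9 kcal/mol in the conductor-like model and lowers it by 1.5 kcal/mol in SMD. Of the two solvents in the conductor-like model, acetonitrile gives the lower barrier, by 0.9 kcal/mol.

Charges are IAO charges. As drawn, the labelled atoms are C9 of the ring, N6, N4 and N5 of the azide chain, and the ring nitrogen N7, and the bonds that change at them are N7-N5, which forms, and C9-N6, N6-N4 and N4-N5, which become aromatic. Signs aside, the labelled atoms bear 0.39 e less charge at the transition state than at the reactant end of the path. In every 100 steps computed alike whose labelled atoms bear over 0.10 e less charge, signs aside, at the transition state, acetonitrile in the conductor-like model lowers the barrier in 31, raises it in 33 and leaves it about the same in 36: this step belongs to the 31 with the lower barrier; in SMD acetonitrile lowers this step's barrier.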